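The case discussed here starts at the reactant end of the path, with the two reacting molecules still unjoined and the whole change drawn as `CC(=O)/[CH:5]=[N+:8](\C)[CH2-:1].COC[CH:4]=[CH2:6]>>COC[C@@H:4]1[CH2:1][N:8](C)[C@@H:5](C(C)=O)[CH2:6]1`. The step drawn here, read from left to right, is a 1,3-dipolar cycloaddition of an azomethine ylide to an alkene. In the ylide, C5 carries the non-reacting carbonyl group and a double bond to N8, and N8 bears a methyl group and a positive formal charge. C1 is a methylene end bonded to N8, with a negative formal charge. In the alkene, a double bond joins C4 and C6; C4 carries the methoxymethyl group, and C6 is a methylene end. As drawn, C5-C6 forms, C1-C4 forms, and C6-C4 and C5-N8 each drop to a single bond. Each new bond joins carbon to carbon: C1 and C5 are the two ends of the ylide's three-atom chain, with N8 between them, and C4 and C6 are the two carbons of the alkene. The drawn product holds a five-membered ring with one nitrogen atom, which keeps its methyl group; the carbonyl group and the methoxymethyl group stay on the ring as substituents. The transition state of this calculation is exo with respect to the methoxymethyl group and s-cis at the carbonyl group on C5.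

From here on the discussion needs energies and bond orders. What follows is electronic energy at B3LYP-D3(BJ)/def2-SVP in the gas phase, with each barrier counted from the complex of the two partners, wherever nothing else is named. Charges are IAO charges and bond orders are Wiberg bond orders in the IAO basis.

At the reactant end of the stretch, the atoms to watch are C5 with C6 and C1 with C4, the pairs that the two new bonds will join. In the calculation, once 1% of the stretch of the path in which the bonds change lies behind, the electronic energy at B3LYP-D3(BJ)/def2-SVP in the gas phase has come to 1.4 kcal/mol above the complex of the two partners; C5-C6 measures 2.83 Å (bond order 0.06), C1-C4 measures 2.87 Å (0.06).

Where does the transition state lie? The transition state lies at 45% of the stretch of the path in which the bonds change. How high does it stand? The calculation gives a 5.3 kcal/mol barrier above the complex of the two partners, in electronic energy at B3LYP-D3(BJ)/def2-SVP in the gas phase. Set beside it is a 7.6 kcal/mol barrier above the complex of the two partners, in electronic energy at ωB97M-V/def2-TZVP//B3LYP-D3(BJ)/def2-SVP in the gas phase. How far has the change in bond order gone at that point? At the transition state the two forming bonds stand, on average, at 29% of their change in bond order; under 40% counts as early and over 60% as late, so it is early; the per cent of the stretch measures something else, the place on the way. The path has a single stage.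

The same atoms remain the ones to read, C5 with C6 and C1 with C4. On the computed path, once 97% of the stretch of the path in which the bonds change lies behind, the electronic energy at B3LYP-D3(BJ)/def2-SVP in the gas phase has come to 29.7 kcal/mol below the complex of the two partners; C5-C6 measures 1.79 Å (bond order 0.86), C1-C4 measures 1.62 Å (0.94). The path goes on beyond the point at 97% of that stretch: the energy there is still 11.3 kcal/mol above the minimum at the product end of the path. The step as a whole has a reaction energy that comes to -41.0 kcal/mol between the minima at the two ends of the path, in electronic energy at B3LYP-D3(BJ)/def2-SVP in the gas phase. This step's reaction energy is better taken from ωB97M-V/def2-TZVP, which on the same geometries gives -49.5 kcal/mol.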